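What has to happen to the bonds in `C#C[CH2:4][C:7]#[N:6]>>C#C[CH2:4][N+:6]#[C-:7]`?

C4-N6 has to form and C4-C7 has to break. Sorted by what happens to the bonds, this step stands with steps that start from one molecule, from two public data sets, recomputed at one level, in which likewise a carbon-nitrogen bond forms and a carbon-carbon bond breaks. In the steps of one class the same bonds change and the same ones share an atom; the members have at most 10 non-hydrogen atoms.

Start with the reactant, `C#C[CH2:4][C:7]#[N:6]`, and read it along its chain of five heavy atoms. At one end stands a carbon-carbon triple bond whose outer carbon carries a hydrogen. The inner carbon of that triple bond is bonded to C4, a methylene carbon with two hydrogens. C4 is also bonded to C7, the carbon of a cyano group. C7 has a triple bond to N6 and, besides that, its single bond to C4. N6 is the terminal atom of the chain and bears the triple bond alone. Neither C7 nor N6 carries a hydrogen, and no atom of the reactant bears a formal charge. Both changing bonds end at C4, and their other ends, C7 and N6, are the two atoms of the cyano group. In the product, `[C-:7]#[N+:6][CH2:4]C#C`, the new bond joins C4 to N6, and the group attached to C4 is an isocyano group: N6 bears C4 and the triple bond to C7 and carries a formal plus charge, while C7, now the terminal atom, bears that triple bond alone and carries a formal minus charge.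

In this class one molecule passes through the saddle point; level, geometries and harmonic frequencies: B3LYP-D3(BJ)/def2-SVP; an ideal gas, 298.15 K, 1 atm; barriers count from the minimum at the reactant end of the path. From electronic to Gibbs free energy a barrier adds three changes: zero-point energy, thermal enthalpy, and entropy times minus the temperature. A correction of -2.1 kcal/mol leads from this step's barrier of 63.0 kcal/mol in electronic energy to 60.9 kcal/mol in free energy. Taken alone the entropy term amounts to -0.1 kcal/mol; with one molecule, translation is kept and rotation nearly so, and what changes is vibration. Over 250 counted steps of the class: a median correction of -2.0 kcal/mol, -3.3 kcal/mol to -1.3 kcal/mol for four in five; this step's correction lies inside that range. With 2.0 kcal/mol taken off, the electronic barrier met the barrier in free energy within 1.3 kcal/mol in at least four of five counted steps; the same serves for a further step of the class. Here: 63.0 kcal/mol less 2.0 kcal/mol leaves 61.0 kcal/mol, against 60.9 kcal/mol computed: 0.1 kcal/mol apart, inside the margin.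

How often such an estimate holds was counted on some computed cases of the class; for further cases it may hold less often.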